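`C[C:3]([CH3:7])=[C:4](C)[C:6](c1ccncc1)=[O:1]`

C6 is a carbonyl carbon, doubly bonded to O1, and it bears a pyridine ring and C4. C4 carries a methyl group and is doubly bonded to C3. C3 bears two methyl groups, one of them the group of C7, which holds H7. The step is drawn as `C[C:3]([CH3:7])=[C:4](C)[C:6](c1ccncc1)=[O:1]>>C[C:3](=[CH2:7])/[C:4](C)=[C:6](/c1ccncc1)[OH:1]`. The step drawn here, read from left to right, is a [1,5] sigmatropic shift of hydrogen from a methyl group, cis to the carbonyl group, to the oxygen of an enone or enal, giving a dienol. In the drawing, the H7-O1 bond forms and the H7-C7 bond breaks. C7-C3 and C4-C6 each rise to a double bond, while C3-C4 and C6-O1 each drop to a single bond.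

What might such a shift cost? The forecaster reasoned that H7 would have to bridge two distant atoms and that the H7-C7 bond would be strong and unpolarized. It thought that the strong and polar H7-O1 bond should help somewhat. The pyridyl ring was thought to lower the barrier slightly through conjugation. The forecaster concluded that the hindrances should weigh more than these aids. For the two ends of the step, the forecaster reasoned that a ketone should be more stable than its enol because the carbon-oxygen double bond would be worth more than the carbon-carbon double bond gained. It expected conjugation in the dienol to recover part of that loss. The forecaster concluded that the product should lie above the reactant.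

For the height of the climb, what follows is electronic energy at ωB97M-V/def2-TZVP on geometries from B3LYP-D3(BJ)/def2-SVP in the gas phase, with each barrier counted from the reactant at its lowest located minimum, wherever nothing else is named. The calculation gives a barrier of 31.2 kcal/mol in electronic energy above the reactant at its lowest located minimum at ωB97M-V/def2-TZVP//B3LYP-D3(BJ)/def2-SVP in the gas phase. The blind forecast of 39.0 kcal/mol for the barrier in electronic energy above the reactant at its lowest located minimum at ωB97M-V/def2-TZVP//B3LYP-D3(BJ)/def2-SVP in the gas phase came out 7.8 kcal/mol too high.

This is one quotable value among several for the one saddle point. Zero-point energy comes next, with a barrier of 28.5 kcal/mol in electronic energy with zero-point energy above the reactant at its lowest located minimum at ωB97M-V/def2-TZVP//B3LYP-D3(BJ)/def2-SVP in the gas phase. The enthalpy of activation is the enthalpy difference between the transition state and the reactant, which adds zero-point and thermal energy to the electronic energy of each. For this kind of energy the calculation has a barrier of 27.8 kcal/mol in enthalpy above the reactant at its lowest located minimum at ωB97M-V/def2-TZVP//B3LYP-D3(BJ)/def2-SVP in the gas phase. The harmonic treatment then yields a barrier of 29.6 kcal/mol in free energy (harmonic, 1 atm) above the reactant at its lowest located minimum at ωB97M-V/def2-TZVP//B3LYP-D3(BJ)/def2-SVP in the gas phase. Treating the low modes after Grimme yields a barrier of 29.3 kcal/mol in free energy (low modes after Grimme, 1 atm) above the reactant at its lowest located minimum at ωB97M-V/def2-TZVP//B3LYP-D3(BJ)/def2-SVP in the gas phase. The molar standard state brings a barrier of 29.6 kcal/mol in free energy (harmonic, 1 M) above the reactant at its lowest located minimum at ωB97M-V/def2-TZVP//B3LYP-D3(BJ)/def2-SVP in the gas phase, and beside it stands a barrier of 29.3 kcal/mol in free energy (low modes after Grimme, 1 M) above the reactant at its lowest located minimum at ωB97M-V/def2-TZVP//B3LYP-D3(BJ)/def2-SVP in the gas phase.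

The level of theory is a separate choice. One set of structures, the saddle point and the minima on both sides as optimised at B3LYP-D3(BJ)/def2-SVP, gives a barrier in electronic energy above the reactant at its lowest located minimum in the gas phase of 27.3 kcal/mol at B3LYP-D3(BJ)/def2-SVP, 31.1 kcal/mol at B3LYP/6-31G(d), 31.0 kcal/mol at B3LYP-D3(BJ)/6-31G(d), 31.3 kcal/mol at M06-2X/6-311+G(d,p) and 31.2 kcal/mol at ωB97M-V/def2-TZVP. Each of these can be set against the geometry's own level. Taking them in turn, in electronic energy in the gas phase, the change from B3LYP-D3(BJ)/def2-SVP to B3LYP/6-31G(d)//B3LYP-D3(BJ)/def2-SVP raises the barrier, counted from the reactant at its lowest located minimum, by 3.8 kcal/mol. Next, in electronic energy in the gas phase, the change from B3LYP-D3(BJ)/def2-SVP to B3LYP-D3(BJ)/6-31G(d)//B3LYP-D3(BJ)/def2-SVP raises the barrier, counted from the reactant at its lowest located minimum, by 3.7 kcal/mol. Then, in electronic energy in the gas phase, the change from B3LYP-D3(BJ)/def2-SVP to M06-2X/6-311+G(d,p)//B3LYP-D3(BJ)/def2-SVP raises the barrier, counted from the reactant at its lowest located minimum, by 4.0 kcal/mol.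

Last come the continuum media, where going from the gas phase to a conductor-like polarizable continuum model of acetonitrile at B3LYP-D3(BJ)/def2-SVP, in electronic energy, moves the barrier, counted from the reactant at its lowest located minimum, by 0.7 kcal/mol: the two values count as about the same. Next, going from the gas phase to the SMD (solvation model based on density) continuum model of acetonitrile at B3LYP-D3(BJ)/def2-SVP, in electronic energy, moves the barrier, counted from the reactant at its lowest located minimum, by 0.6 kcal/mol: the two values count as about the same. Then, going from the gas phase to a conductor-like polarizable continuum model of toluene at B3LYP-D3(BJ)/def2-SVP, in electronic energy, moves the barrier, counted from the reactant at its lowest located minimum, by 0.4 kcal/mol: the two values count as about the same. Finally, going from the gas phase to the SMD (solvation model based on density) continuum model of toluene at B3LYP-D3(BJ)/def2-SVP, in electronic energy, moves the barrier, counted from the reactant at its lowest located minimum, by 0.4 kcal/mol: the two values count as about the same.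

The path ends at the dienol `C=C(C)/C(C)=C(\O)c1ccncc1`. The step has a reaction energy that comes to 9.7 kcal/mol in electronic energy between the minima at the two ends of the path at ωB97M-V/def2-TZVP//B3LYP-D3(BJ)/def2-SVP in the gas phase. The calculation also has a reaction energy that comes to 10.1 kcal/mol in electronic energy between the minima at the two ends of the path at B3LYP-D3(BJ)/def2-SVP in the gas phase. It further has a reaction energy that comes to 9.7 kcal/mol in electronic energy between the reactant and the product, each at its lowest located minimum at ωB97M-V/def2-TZVP//B3LYP-D3(BJ)/def2-SVP in the gas phase. The blind forecast of 9.0 kcal/mol for the reaction energy in electronic energy between the reactant and the product, each at its lowest located minimum at ωB97M-V/def2-TZVP//B3LYP-D3(BJ)/def2-SVP in the gas phase came out 0.7 kcal/mol too low, which counts as a hit.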